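In `COC(=O)[c:6]1[n:9][n:5][cH:3][n:2][n:4]1.CC(C)(C)[C:11]#[CH:10]>>COC(=O)[C@:6]12[N:9]=[N:5][C@H:3]([N:2]=[N:4]1)[C:11](C(C)(C)C)=[CH:10]2`, which bonds have to be made and which broken, from C6-C10 and C3-C11 to the bonds of the ring?

As drawn, from left to right, this step is a Diels-Alder reaction of an azine with an alkyne.

What does each molecule bring? `COC(=O)[c:6]1[n:9][n:5][cH:3][n:2][n:4]1` is a six-membered ring of two carbons and four nitrogens, with the atoms in the order C6, N9, N5, C3, N2, N4. C6 bears a methyl ester group and C3 bears a hydrogen. `[CH:10]#[C:11]C(C)(C)C` is a terminal alkyne: C10 bears a hydrogen, C11 bears a tert-butyl group, and a triple bond joins the two.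

Which bonds form? Two do, and no bond breaks as drawn. C6-C10 joins the ring carbon with the ester group to the alkyne carbon with the hydrogen. C3-C11 joins the ring carbon with the hydrogen to the alkyne carbon with the tert-butyl group.

What becomes of the bonds already there? C10-C11 drops to a double bond. In the ring, C6-N4, C6-N9, N2-C3 and N5-C3 each drop to a single bond, while N4-N2 and N9-N5 each rise to a double bond.

What is new in `COC(=O)[C@:6]12[CH:10]=[C:11](C(C)(C)C)[C@H:3]([N:5]=[N:9]1)[N:2]=[N:4]2`? It is a cage: C6 and C3 are now bridgeheads, joined by three two-atom bridges. C6 bears the ester group, N9, N4 and C10; C3 bears its hydrogen, N5, N2 and C11.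

Gas phase, electronic energies, barriers from the separated molecules; the geometries come from B3LYP-D3(BJ)/def2-SVP. 20.1 kcal/mol at B3LYP/def2-SVP, 9.9 kcal/mol at B3LYP-D3(BJ)/def2-SVP: this step's barrier moves by -10.2 kcal/mol between the two. In its class 182 steps are computed alike, median move -9.1 kcal/mol; eight of ten moves range from -10.9 kcal/mol to -7.2 kcal/mol: this step lies inside that span. For a next step of this class computed alike, add the class's median to its barrier at B3LYP/def2-SVP and allow 1.9 kcal/mol either way for the barrier at B3LYP-D3(BJ)/def2-SVP: eight of ten or more of the counted steps lay inside. Left as it stands, this step's 20.1 kcal/mol at B3LYP/def2-SVP lies 10.2 kcal/mol from its barrier at B3LYP-D3(BJ)/def2-SVP; counting the median in, the sum is 11.0 kcal/mol, the distance 1.1 kcal/mol: within the allowance. This step belongs to the 182 steps counted.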